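`C[C:4](=[CH2:9])[O:3][CH2:7]/[CH:1]=[CH:2]/c1cccnc1`

Six atoms take part in this step, and at the saddle point they close into a ring of six atoms: C9, C4, O3, C7, C1 and C2, in a chair shape. In the reactant `C[C:4](=[CH2:9])[O:3][CH2:7]/[CH:1]=[CH:2]/c1cccnc1` they stand as an open chain. C9 is the methylene end of the enol ether and is joined to C4, which also bears a methyl group. C4 is joined to O3, O3 to the methylene carbon C7, C7 to C1, and C1 to C2, which bears the pyridyl ring.

Which bonds must change to reach `C[C:4]([CH2:9][C@@H:2](c1cccnc1)[CH:1]=[CH2:7])=[O:3]`? One bond forms, C9-C2, and one breaks, O3-C7. Around them the double bonds shift. C4-O3 rises to a double bond and becomes the carbonyl group of a methyl ketone. C7-C1 rises to a double bond and becomes a vinyl group. C9-C4 drops to a single bond, and C1-C2 drops to a single bond. C2 ends with four different neighbours, so it is a stereocentre in the product.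

At what level were the structures found, and how is an energy counted here? The convention is this: unless something else is named, an energy here is an electronic energy at B3LYP-D3(BJ)/def2-SVP in the gas phase, and a barrier is counted from the reactant at its lowest located minimum. The saddle point and the minima on both sides were optimised at that level, and every other level named below is a single point on those structures.

How high is the climb at the geometry's own level, and where does the product lie? The optimised structures yield a 27.6 kcal/mol barrier in electronic energy above the reactant at its lowest located minimum at B3LYP-D3(BJ)/def2-SVP in the gas phase. For the two sides the calculation finds a reaction energy in electronic energy between the separate, relaxed molecules of the two sides at B3LYP-D3(BJ)/def2-SVP in the gas phase that comes to -13.7 kcal/mol.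

What does the second basis set give with the name of the functional unchanged? The single points show a 25.4 kcal/mol barrier in electronic energy above the reactant at its lowest located minimum at B3LYP-D3(BJ)/6-31G(d)//B3LYP-D3(BJ)/def2-SVP in the gas phase. Against the home level, in electronic energy in the gas phase, the change from B3LYP-D3(BJ)/def2-SVP to B3LYP-D3(BJ)/6-31G(d)//B3LYP-D3(BJ)/def2-SVP lowers the barrier, counted from the reactant at its lowest located minimum, by 2.2 kcal/mol. The two sides are separated by a reaction energy in electronic energy between the separate, relaxed molecules of the two sides at B3LYP-D3(BJ)/6-31G(d)//B3LYP-D3(BJ)/def2-SVP in the gas phase that comes to -14.7 kcal/mol.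

What comes next with another functional on that basis set? Computed there is a 33.9 kcal/mol barrier in electronic energy above the reactant at its lowest located minimum at M06-2X/6-31G(d)//B3LYP-D3(BJ)/def2-SVP in the gas phase. As for the shift, in electronic energy in the gas phase, the change from B3LYP-D3(BJ)/def2-SVP to M06-2X/6-31G(d)//B3LYP-D3(BJ)/def2-SVP raises the barrier, counted from the reactant at its lowest located minimum, by 6.3 kcal/mol. Beside it stands a reaction energy in electronic energy between the separate, relaxed molecules of the two sides at M06-2X/6-31G(d)//B3LYP-D3(BJ)/def2-SVP in the gas phase that comes to -13.9 kcal/mol.

And the same functional with its other basis set? This level has a 32.8 kcal/mol barrier in electronic energy above the reactant at its lowest located minimum at M06-2X/6-311+G(d,p)//B3LYP-D3(BJ)/def2-SVP in the gas phase. Here in electronic energy in the gas phase, the change from B3LYP-D3(BJ)/def2-SVP to M06-2X/6-311+G(d,p)//B3LYP-D3(BJ)/def2-SVP raises the barrier, counted from the reactant at its lowest located minimum, by 5.2 kcal/mol. Its single points put the product at a reaction energy in electronic energy between the separate, relaxed molecules of the two sides at M06-2X/6-311+G(d,p)//B3LYP-D3(BJ)/def2-SVP in the gas phase that comes to -15.2 kcal/mol.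

What does the remaining level give on the home basis set? It comes with a 34.5 kcal/mol barrier in electronic energy above the reactant at its lowest located minimum at ωB97X-D/def2-SVP//B3LYP-D3(BJ)/def2-SVP in the gas phase. With it belongs a reaction energy in electronic energy between the separate, relaxed molecules of the two sides at ωB97X-D/def2-SVP//B3LYP-D3(BJ)/def2-SVP in the gas phase that comes to -16.5 kcal/mol. Set against the geometry's own level, in electronic energy in the gas phase, the change from B3LYP-D3(BJ)/def2-SVP to ωB97X-D/def2-SVP//B3LYP-D3(BJ)/def2-SVP raises the barrier, counted from the reactant at its lowest located minimum, by 7.0 kcal/mol.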